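`C[S@@:8]([CH2:1][CH:2]=[CH2:4])=[N:3]S(=O)(=O)C#N`

The sulfur atom S8 carries a methyl group, the allyl chain through C1, and a double bond to N3. N3 in turn carries a sulfonyl group, and that sulfonyl group carries a cyano group. The allyl chain runs from C1 through C2 to the terminal carbon C4, and C2 and C4 are joined by a double bond.

The step as drawn is `C[S@@:8]([CH2:1][CH:2]=[CH2:4])=[N:3]S(=O)(=O)C#N>>C[S:8][N:3](S(=O)(=O)C#N)[CH2:4][CH:2]=[CH2:1]`.

As drawn, from left to right, this step is a [2,3] rearrangement of an allyl sulfilimine to an N-allyl sulfenamide.

Comparing the two sides, C4-N3 forms and C1-S8 breaks. C2-C1 rises to a double bond, and C4-C2 and S8-N3 drop to single bonds. Sulfur and nitrogen stay bonded throughout the drawing.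

How high is the saddle point between these two structures? Does the answer stay one number when the kind of energy changes? And from which point on the path is it counted?

The height comes first. Here the level is ωB97M-V/def2-TZVP//B3LYP-D3(BJ)/def2-SVP in the gas phase, energies are told in electronic energy and a barrier is measured from the reactant at its lowest located minimum, save where something else is named. The calculation gives this step a 24.8 kcal/mol barrier at ωB97M-V/def2-TZVP//B3LYP-D3(BJ)/def2-SVP in the gas phase, in electronic energy, above the reactant at its lowest located minimum.

What does zero-point energy do to that figure? The corrected count stands at a 24.1 kcal/mol barrier at ωB97M-V/def2-TZVP//B3LYP-D3(BJ)/def2-SVP in the gas phase, in electronic energy with zero-point energy, above the reactant at its lowest located minimum.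

And the enthalpy of activation, the heat taken up at constant pressure on the way to the saddle point? For this rearrangement the computed value is a 23.7 kcal/mol barrier at ωB97M-V/def2-TZVP//B3LYP-D3(BJ)/def2-SVP in the gas phase, in enthalpy, above the reactant at its lowest located minimum. At B3LYP-D3(BJ)/def2-SVP in the gas phase, enthalpy in place of electronic energy lowers the barrier, counted from the reactant at its lowest located minimum, by 1.1 kcal/mol.

Where does free energy place the saddle point? The harmonic treatment yields a 24.5 kcal/mol barrier at ωB97M-V/def2-TZVP//B3LYP-D3(BJ)/def2-SVP in the gas phase, in free energy (harmonic, 1 atm), above the reactant at its lowest located minimum. The treatment of the low modes leads to a 24.4 kcal/mol barrier at ωB97M-V/def2-TZVP//B3LYP-D3(BJ)/def2-SVP in the gas phase, in free energy (low modes after Grimme, 1 atm), above the reactant at its lowest located minimum.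

Does the standard state matter? For the harmonic treatment, the calculation has a 24.5 kcal/mol barrier at ωB97M-V/def2-TZVP//B3LYP-D3(BJ)/def2-SVP in the gas phase, in free energy (harmonic, 1 M), above the reactant at its lowest located minimum. For the low modes, the counterpart is a 24.4 kcal/mol barrier at ωB97M-V/def2-TZVP//B3LYP-D3(BJ)/def2-SVP in the gas phase, in free energy (low modes after Grimme, 1 M), above the reactant at its lowest located minimum.

From where is all this counted? One molecule reacts here, so there are no two partners to separate. The path does have a minimum of its own at its reactant end, and this is a second starting point. Counted from there, the step shows a 21.0 kcal/mol barrier at ωB97M-V/def2-TZVP//B3LYP-D3(BJ)/def2-SVP in the gas phase, in electronic energy, above the minimum at the reactant end of the path.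

Where does the step lead? It ends at `C=CCN(SC)S(=O)(=O)C#N`.

The path has a reaction energy of -23.3 kcal/mol at B3LYP-D3(BJ)/def2-SVP in the gas phase, in electronic energy, between the minima at the two ends of the path.

The step has a reaction energy of -16.2 kcal/mol at ωB97M-V/def2-TZVP//B3LYP-D3(BJ)/def2-SVP in the gas phase, in electronic energy, between the minima at the two ends of the path.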